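`C[C@:9]1(c2ccccc2Cl)[CH2:1][C:6](=O)[O:4]1`

On C9 of `C[C@:9]1(c2ccccc2Cl)[CH2:1][C:6](=O)[O:4]1` sit a methyl group and an aromatic ring that carries a chlorine on the ring carbon next to the point of attachment; C9 also holds the ring oxygen O4 and the ring carbon C1. C1 is a plain methylene with two hydrogens and no other group. C6 is the carbonyl carbon, with its double-bonded oxygen outside the ring, and it is joined to C1 on one side and to O4 on the other. The molecule is a small ring of four members: three carbons and one oxygen. C9 has four different neighbours and is drawn as a stereocentre.

The whole change is written `C[C@:9]1(c2ccccc2Cl)[CH2:1][C:6](=O)[O:4]1>>C[C:9](c1ccccc1Cl)=[CH2:1].O=[C:6]=[O:4]`. The ring comes apart across two opposite sides: C1-C6 breaks and C9-O4 breaks. On the two remaining sides, C1-C9 rises to a double bond and O4-C6 rises to a double bond.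

One product is carbon dioxide, `O=[C:6]=[O:4]`, with C6 in the centre, O4 on one side and the former carbonyl oxygen on the other. The second product is the alkene `[CH2:1]=[C:9](C)c1ccccc1Cl`. C1 ends as its terminal methylene and keeps its two hydrogens. C9 is the other alkene carbon, and it keeps the methyl group and the aromatic ring, with the chlorine still next to the point of attachment. With three neighbours in place of four, C9 is no longer a stereocentre. No hydrogen moves, and the methyl group and the aromatic ring have no bond that changes as drawn.

A card of this reaction's class is counted over 30 reactions that we have computed ourselves, each with a path that joins its two ends; each is, as drawn, a loss of carbon dioxide from a beta-lactone ([2+2] cycloreversion to an alkene); all of them start from a 4,4-disubstituted beta-lactone, and vary in the group on the ring carbon of the beta-lactone that bears the ring oxygen and a methyl group. The level is ωB97M-V/def2-TZVP//B3LYP-D3(BJ)/def2-SVP in the gas phase, the energies are electronic, and a barrier counts from the minimum at the reactant end of the path. Eight of ten barriers of the card lie between 36.6 kcal/mol and 41.0 kcal/mol; the median is 38.9 kcal/mol. With each member left out in turn, the median of the others misses its barrier by 1.5 kcal/mol on the mean and comes within two kcal/mol for 70% of them. For this reaction the estimate, the median of the other members, is 38.9 kcal/mol. Its calculated barrier is 40.9 kcal/mol. This barrier lies at the upper edge of the span in which eight of ten of the card's barriers lie. At 2.0 kcal/mol too low, the estimate's miss is about as large as the card's mean error of 1.5 kcal/mol. At the saddle point, C1-C6: between 1.69 Å and 1.76 Å in eight of ten of the card's reactions, 1.73 Å by the card's estimate, 1.74 Å in the calculation; C9-O4: between 2.18 Å and 2.29 Å in eight of ten of the card's reactions, 2.23 Å by the card's estimate, 2.23 Å in the calculation. Judged by how far the bond changes have come, the transition state is central.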